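`[H]/N=[C:1](C)/[C:6](C)=[N:7]\[O:5]O`

What can be read off the structures before anything is computed? The reactant has two carbons at its centre, joined by a single bond. C1 carries a methyl group and is doubly bonded to an imine nitrogen, which bears a hydrogen. C6 carries the other methyl group and is doubly bonded to N7. N7 in turn holds O5, and O5 is bonded to a second oxygen that ends in a hydrogen, so the hydroperoxy group hangs on the nitrogen and stands two bonds from C6.

The reaction as drawn is `[H]/N=[C:1](C)/[C:6](C)=[N:7]\[O:5]O>>C[C:6]#[N:7].[H]/N=[C:1](\C)[O:5]O`. Which bonds have to change? Comparing the two sides, O5 leaves N7 and ends on C1, and C6 parts from C1, so C1-O5 forms while C6-C1 and O5-N7 break. C6-N7, drawn double on the left, is drawn triple on the right. The second oxygen stays on O5 and the imine nitrogen stays on C1. The reacting atoms C1, C6, N7 and O5 make a ring of four atoms at the transition state.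

What might one expect from this alone? The forecaster reasoned that O5-N7 was a weak bond and expected it to lengthen first as O5 swung toward C1. The forecaster judged C6-C1 to be a strong single bond that would break only once the new contact at C1 was largely established. It reasoned that this cleavage would come in a second phase beyond the transition state, and that the path would therefore run in two stages. The forecaster argued that the four-atom ring and the carbon-carbon cleavage would cost energy, but that the weak O5-N7 bond and the stable nitrile would lower that cost. From that balance it guessed a value for the barrier. The transition state should sit central on the path.

Four things have to be known to judge all this: the height of the barrier, the place of the transition state, the sequence of the bond changes and the number of stages in the path. Each needs a number, and a number needs a convention. Energies are given in electronic energy at B3LYP-D3(BJ)/def2-SVP in the gas phase, unless something else is named, and a barrier is counted from the minimum at the reactant end of the path. By bond order is meant the Wiberg bond order in the IAO basis.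

With that fixed, where does O5 stand between N7 and C1 partway up, and what of C6-C1 there? 26% into the stretch of the path in which the bonds change, the electronic energy at B3LYP-D3(BJ)/def2-SVP in the gas phase stands at 25.4 kcal/mol above the minimum at the reactant end of the path; C1-O5 is 2.10 Å long (bond order 0.17), C6-C1 is 1.50 Å long (0.93), O5-N7 is 1.78 Å long (0.76).

The next thing to locate is the top of the barrier. The transition state lies at 64% of the stretch of the path in which the bonds change. Look at the same three bonds there: 64% into the stretch of the path in which the bonds change, the electronic energy at B3LYP-D3(BJ)/def2-SVP in the gas phase stands at 50.3 kcal/mol above the minimum at the reactant end of the path; C1-O5 is 1.67 Å long (bond order 0.63), C6-C1 is 1.68 Å long (0.67), O5-N7 is 2.06 Å long (0.35). The point at 64% of that stretch is not the path's end: its energy stands 91.1 kcal/mol above the minimum at the product end of the path. The step has a reaction energy of -40.8 kcal/mol in electronic energy between the minima at the two ends of the path at B3LYP-D3(BJ)/def2-SVP in the gas phase.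

And is C6-C1 keeping pace with the other two at the transition state? At the transition state, C6-C1 is less advanced than O5-N7, and at the transition state, C6-C1 is less advanced than C1-O5.

How much energy does the top of the barrier cost? The calculation gives a barrier of 50.3 kcal/mol in electronic energy above the minimum at the reactant end of the path at B3LYP-D3(BJ)/def2-SVP in the gas phase. Beside it stands a barrier of 57.6 kcal/mol in electronic energy above the minimum at the reactant end of the path at ωB97M-V/def2-TZVP//B3LYP-D3(BJ)/def2-SVP in the gas phase. The blind forecast of 31.0 kcal/mol for the barrier in electronic energy above the minimum at the reactant end of the path at B3LYP-D3(BJ)/def2-SVP in the gas phase came out 19.3 kcal/mol too low.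

On the place of the saddle point, the blind forecast that the transition state would be central holds: judged by how far the bond changes have come, the transition state is central.

Do the bonds change together, or one after the other? O5-N7 is half changed at 57% of the stretch of the path in which the bonds change, and C6-C1 is half changed at 73% of that stretch. C1-O5 is half changed at 60% of that stretch. The blind forecast that O5-N7 would change before C6-C1 along the path holds: along the path C6-C1 lags behind O5-N7.

What of the shape of the path? The forecast that the path would run in two stages does not hold: the path has a single stage.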